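`[Au+:5]<-1(<-[C:3]2N(c3c(cccc3C)C)C=CN2c2c(C)cccc2C)<-[C:6](#[C:1]1c1cccc(c1[NH2:4])-c1[n:7]nc(-c2ccc(Cl)cc2)o1)C`

Your organic partner is an aniline whose ring carries, on either side of the amine N4, an oxadiazole with a chlorophenyl group and a propynyl chain, and the C1-C6 triple bond of that chain sits on gold Au5: `[Au+:5]<-1(<-[C:3]2N(c3c(cccc3C)C)C=CN2c2c(C)cccc2C)<-[C:6](#[C:1]1c1cccc(c1[NH2:4])-c1[n:7]nc(-c2ccc(Cl)cc2)o1)C>>[Au:5](<-[C:3]1N(C=CN1c1c(cccc1C)C)c1c(C)cccc1C)[C:1]1=[C:6]([NH2+:4]c2c(-c3oc(n[n:7]3)-c3ccc(Cl)cc3)cccc12)C`. What sits on the metal? The ligands of Au5 at the start include a dixylyl imidazolylidene carbene. An arrow shows a ligand atom that lends electrons to the metal, and neighbouring carbons with arrows are held side-on as one unit. A neural network potential named OrbMol v2 yielded the geometries and energies. As the drawing has it, C6-N4 forms while Au5-C6 breaks. What happens here is the closure of a five-membered ring by a neighbouring heteroatom on a gold-bound alkyne. The whole is a cation with one charge, computed without a counterion.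

The forecaster was given the drawing, the kind of step, the method and a note on the starting form, but no number. The forecaster took the carbene for a strong donor that tempered the alkyne a little, yet judged that the cationic gold still polarised the triple bond. It reasoned that gold would slip toward C1, leaving C6 electron-poor, with the methyl group supporting that positive charge and inviting attack there. It judged N4 a weak nucleophile, deactivated further by the electron-poor oxadiazole, whose N7 also held an amine hydrogen that had to be reoriented during the attack. Weighing this together with the bending the alkyne needed for ring closure, the forecaster expected a moderate barrier. The product, it thought, kept its proton as an ammonium without indole aromaticity, but gained a strong gold-vinyl bond and a firmer hydrogen bond to N7, which made the step look mildly downhill. With the energetics near balance, it placed the saddle roughly central, with the new bond from N4 to C6 still long and gold pulled well away from C6.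

What did the calculation find? OrbMol v2 approximates ωB97M-V/def2-TZVPD, and a small network trained at this level on like steps corrected the electronic energies. The electronic energies hold no zero-point energy. The zero is the starting minimum, in gas-phase electronic energy, save where noted. The search finds a saddle point 15.0 kcal/mol above the start in electronic energy. The barrier is that of a single starting conformer. The forecast of 13.0 kcal/mol for the barrier in electronic energy ended up 2.0 kcal/mol too low. The end lies 9.2 kcal/mol below the start in electronic energy. For end minus start in electronic energy the guess was -4.0 kcal/mol, 5.2 kcal/mol too high. That leaves 24.2 kcal/mol in electronic energy for the reverse step. You also get a free energy barrier of 16.7 kcal/mol at 298 K and one atmosphere (low modes treated after Grimme). In free energy at 298 K the end lies at -3.8 kcal/mol against the start. The correction enters the electronic energy only, and the thermal terms are the potential's own.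

Now follow the atoms. What happens at the new bond? C6-N4 is 2.26 Å in the transition state and 1.51 Å in the product form. On C6-N4 in the transition state the forecaster gave 2.00 Å, which is 0.26 Å too short. And the contact gold gives up? Au5-C6 runs from 2.24 Å through 2.67 Å in the transition structure to 3.06 Å. For Au5-C6 at the saddle point the forecast was 2.75 Å, 0.08 Å too long. Where does the gold settle instead? At the saddle point Au5-C1 is 2.08 Å; it is 2.23 Å in the reactant form and 2.04 Å in the product form. At the transition state the angle Au5-C1-C6 comes to 103°; it is 74° in the reactant form and 129° in the product form. What of the alkyne itself? C1-C6 moves from 1.23 Å through 1.26 Å at the saddle point to 1.34 Å. And the carbene? Au5-C3 is 2.03 Å in the reactant form, 2.03 Å in the transition state and 2.04 Å in the product form. The angle C3-Au5-C1 passes from 179° in the transition state to 177° in the product form. And the oxadiazole beside the amine? The contact H4···N7 runs from 1.9 Å in the reactant form to 2.0 Å at the saddle point and to 2.5 Å in the product form. By this distance, the forecaster's guess of a firmer hydrogen bond to N7 in the product did not hold. Just this step of the cycle was calculated.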